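`CC(C)[C:9](C(C)C)=[C:2]=O.C[C:1]#[CH:5]`

Two bonds have to be made, C9-C1 and C2-C5, and none has to be broken outright, in the reaction `CC(C)[C:9](C(C)C)=[C:2]=O.C[C:1]#[CH:5]>>CC(C)[C:9]1(C(C)C)[C:2](=O)[CH:5]=[C:1]1C`. The step drawn here, read from left to right, is a [2+2] cycloaddition of a ketene with an alkyne to a cyclobutenone.

The ketene, `CC(C)[C:9](C(C)C)=[C:2]=O`, has a chain of three atoms joined by two double bonds: C9, then C2, then an oxygen. C9 carries two isopropyl groups. C2 carries no substituent beyond its double bonds to C9 and to oxygen. The alkyne, `C[C:1]#[CH:5]`, is propyne, with the triple bond C5-C1. C1 carries a methyl group, and C5 is the terminal carbon and carries a hydrogen. The two ends of this triple bond are therefore distinct, and the labels say which end meets which ketene carbon: the carbon with the two isopropyl groups is joined to the carbon with the methyl group, and the central ketene carbon is joined to the carbon with the hydrogen.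

C9-C1 forms, and C2-C5 forms. C9-C2 drops to a single bond. C5-C1, drawn as a triple bond in the alkyne, is drawn as a double bond in the product. The carbon-oxygen double bond on C2 stays double as drawn, and the isopropyl and methyl groups have no bond that changes.

New in the product, `CC(C)[C:9]1(C(C)C)[C:2](=O)[CH:5]=[C:1]1C`, is a four-membered ring of C9, C2, C5 and C1, in which C2 is a ring ketone carbon and C9 has four carbon neighbours.

Counted from the separated molecules: electronic energies, gas phase, geometries from B3LYP-D3(BJ)/def2-SVP throughout. +8.8 kcal/mol: by so much this step's barrier moves from B3LYP-D3(BJ)/def2-SVP, 21.4 kcal/mol, to ωB97M-V/def2-TZVP, 30.2 kcal/mol. Of its class 51 steps are computed alike: for them that move has a median of +6.7 kcal/mol, and eight of ten lie between +5.7 kcal/mol and +7.8 kcal/mol: this step lies over the upper end of that span. What to allow for on a next step of this class computed alike: 1.1 kcal/mol around the barrier at B3LYP-D3(BJ)/def2-SVP with the class's median added, as in eight of ten or more of these steps. On this step itself 21.4 kcal/mol with the median added gives 28.1 kcal/mol, 2.1 kcal/mol from the 30.2 kcal/mol at ωB97M-V/def2-TZVP: outside that allowance; without the median added the miss is 8.8 kcal/mol; this step is itself among the 51 steps counted.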